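As drawn in `C[C@@H:1]1[CH:2]=[C:5](Br)[CH2:9][N:6]=[N:4]1>>C/[CH:1]=[CH:2]\[C:5](Br)=[CH2:9].[N:6]#[N:4]`, C1 carries a methyl group and one hydrogen, is a stereocentre, and is bonded to N4, one end of the nitrogen-nitrogen double bond. C9, at the other end of that unit, is bonded to N6 and is a plain methylene with no group on it. C5, next to C9, carries the bromine, and C2, its partner in the carbon-carbon double bond, carries one hydrogen. The reactant is a single six-membered ring with two neighbouring nitrogens and one carbon-carbon double bond in it. In the reaction C1-N4 breaks and C9-N6 breaks, which opens the ring and sets N6 and N4 free as dinitrogen, where N6-N4 rises to a triple bond. C2-C5 drops to a single bond. C1-C2 rises to a double bond and C5-C9 rises to a double bond, which leaves C9 as a terminal methylene of an open-chain diene.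

As drawn, this reaction is a retro-Diels-Alder loss of dinitrogen from a 3,6-dihydropyridazine to a diene; a card (a summary in numbers, counted over reactions of one class) of that class is counted over 48 such reactions that we have computed ourselves; they all start from a 3,6-dihydropyridazine with groups beside nitrogen and on the double bond; the card takes, of each reaction, the path that forms the new stereogenic double bond in the (Z) form. The level is ωB97M-V/def2-TZVP//B3LYP-D3(BJ)/def2-SVP in the gas phase, the energies are electronic, and a barrier counts from the minimum at the reactant end of the path. The card's barriers have a median of 14.0 kcal/mol; eight of ten lie between 11.0 kcal/mol and 16.7 kcal/mol. On its own members, one left out at a time, the card's estimate errs by 2.1 kcal/mol on the mean and stays within two kcal/mol for 40% of them. Estimated from the other members alone, this reaction's barrier is 14.0 kcal/mol. Computed for this reaction itself, the barrier is 16.1 kcal/mol. That lies inside the span of the card's middle eight tenths. The estimate stands 2.1 kcal/mol too low, which is about as large as the 2.1 kcal/mol that the card errs by on the mean. The two breaking bonds go by length on the card: the shorter of each reaction with the shorter ones, the longer with the longer; at the saddle point, the shorter breaking bond (C1-N4 here): between 1.71 Å and 1.84 Å in eight of ten of the card's reactions, 1.80 Å by the card's estimate, 1.83 Å in the calculation; the longer breaking bond (C9-N6 here): between 1.85 Å and 1.97 Å in eight of ten of the card's reactions, 1.88 Å by the card's estimate, 1.88 Å in the calculation.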